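Groups at the reacting atoms, straight off the drawing: `CC[C@H:9]1[O:8][C:6](=O)[C:4]1(C)C>>CC[CH:9]=[C:4](C)C.O=[C:6]=[O:8]`. As drawn, from left to right, this step is a loss of carbon dioxide from a beta-lactone ([2+2] cycloreversion to an alkene). C4 carries two methyl groups, and C9 carries an ethyl group and one hydrogen, with C9 drawn as a defined stereocentre. C6 is the carbonyl carbon of the lactone, bonded to its exocyclic oxygen and to the ring oxygen O8. The reactant is a four-membered ring of C4, C6, O8 and C9. On the product side stand two separate molecules: the alkene `CC[CH:9]=[C:4](C)C` and carbon dioxide, `O=[C:6]=[O:8]`. Gone are two ring bonds on opposite sides of the ring, C4-C6 and C9-O8. C4-C9 rises to a double bond, the one double bond of the alkene, and C9 is a stereocentre no longer. O8-C6 rises to a double bond too, and C6 is now the carbon of carbon dioxide, doubly bonded to both oxygens.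

One set of geometries, optimised at B3LYP-D3(BJ)/def2-SVP, serves both levels; reaction energies are differences between the separate, relaxed molecules of the two sides; all energies are electronic energies in the gas phase. At B3LYP-D3(BJ)/def2-SVP this step's reaction energy is -7.7 kcal/mol; at ωB97M-V/def2-TZVP it is -6.5 kcal/mol, a shift of +1.2 kcal/mol. In this class, with 172 steps counted, the same change of level shifts the reaction energy by +1.2 kcal/mol in the median, by +0.3 kcal/mol to +1.7 kcal/mol in eight of ten; among those counted, this step lies inside that span. As to a further step of the class, add 1.2 kcal/mol to its reaction energy at B3LYP-D3(BJ)/def2-SVP to estimate the one at ωB97M-V/def2-TZVP, give or take 0.9 kcal/mol, as far as that span reaches from the median; the margin is on the shift between the two levels alone, not on how accurate either level is. On this step -7.7 kcal/mol plus 1.2 kcal/mol gives -6.5 kcal/mol, which is the value computed at ωB97M-V/def2-TZVP to the tenth.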